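Which bonds have to be made and broken in `O=[N+]([O-])c1ccc([N:7]=[N+:8]=[N-:5])cc1.C[Se][CH:1]=[CH2:3]>>C[Se][C@H:1]1[N:5]=[N:8][N:7](c2ccc([N+](=O)[O-])cc2)[CH2:3]1`? Read the labels with care. N7 carries the nitrophenyl ring, C1 carries the methylselanyl group, and C3 is the methylene end of the alkene. Two bonds form: N7-C3 and N5-C1. None of the drawn bonds breaks outright, yet C3-C1 drops to a single bond and N7-N8 drops to a single bond. The atoms C1, N5, N8, N7 and C3 end up in a five-membered ring. The step drawn here, read from left to right, is a 1,3-dipolar cycloaddition of an azide to an alkene.

What has to be known next? Two things: how high the barrier stands, and how much of that number belongs to the level that delivers it. The saddle point and the minima on both sides were optimised at B3LYP-D3(BJ)/def2-SVP, and every other level here is a single point on those structures. The structures stay put; only the level is exchanged. Can a barrier be trusted before it has been tried at more than one level? How far does it differ from one level to the next, and in which direction? The level is B3LYP-D3(BJ)/def2-SVP in the gas phase, the energies are given in electronic energy and a barrier is counted from the separated molecules, unless something else is named.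

Ask for the differences first and the values afterwards. What happens when the basis set alone is exchanged? In electronic energy in the gas phase, the change from B3LYP-D3(BJ)/def2-SVP to B3LYP-D3(BJ)/def2-TZVP//B3LYP-D3(BJ)/def2-SVP raises the barrier, counted from the separated molecules, by 3.3 kcal/mol. And if the basis set stays and another functional takes over? In electronic energy in the gas phase, the change from B3LYP-D3(BJ)/def2-SVP to PBE0-D3(BJ)/def2-SVP//B3LYP-D3(BJ)/def2-SVP moves the barrier, counted from the separated molecules, by 0.1 kcal/mol: the two values count as about the same. What if both are exchanged at once? In electronic energy in the gas phase, the change from B3LYP-D3(BJ)/def2-SVP to PBE0-D3(BJ)/def2-TZVP//B3LYP-D3(BJ)/def2-SVP raises the barrier, counted from the separated molecules, by 2.9 kcal/mol. Two levels remain, and each has to be asked on its own. Taking the first of them, in electronic energy in the gas phase, the change from B3LYP-D3(BJ)/def2-SVP to ωB97M-V/def2-TZVP//B3LYP-D3(BJ)/def2-SVP raises the barrier, counted from the separated molecules, by 6.4 kcal/mol. For the second, in electronic energy in the gas phase, the change from B3LYP-D3(BJ)/def2-SVP to ωB97X-D/def2-TZVP//B3LYP-D3(BJ)/def2-SVP raises the barrier, counted from the separated molecules, by 8.5 kcal/mol.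

A shift is a difference, and a sceptic wants the values beside it. How high does the saddle point stand at each level, taken in the same order? Keeping the structures of the saddle point and of the minima on both sides as B3LYP-D3(BJ)/def2-SVP gave them, the barrier in electronic energy above the separated molecules in the gas phase is 14.3 kcal/mol at B3LYP-D3(BJ)/def2-SVP, 17.6 kcal/mol at B3LYP-D3(BJ)/def2-TZVP, 14.4 kcal/mol at PBE0-D3(BJ)/def2-SVP, 17.2 kcal/mol at PBE0-D3(BJ)/def2-TZVP, 20.7 kcal/mol at ωB97M-V/def2-TZVP and 22.8 kcal/mol at ωB97X-D/def2-TZVP.

Where does the path end? That question needs its own numbers, from `[N-]=[N+]=Nc1ccc([N+](=O)[O-])cc1` and `C=C[Se]C` on the left to `C[Se][C@@H]1CN(c2ccc([N+](=O)[O-])cc2)N=N1` on the right. The calculation has a reaction energy that comes to -28.9 kcal/mol in electronic energy between the separate, relaxed molecules of the two sides at B3LYP-D3(BJ)/def2-SVP in the gas phase, and next to it stands a reaction energy that comes to -23.0 kcal/mol in electronic energy between the separate, relaxed molecules of the two sides at B3LYP-D3(BJ)/def2-TZVP//B3LYP-D3(BJ)/def2-SVP in the gas phase. The pair after that is a reaction energy that comes to -36.3 kcal/mol in electronic energy between the separate, relaxed molecules of the two sides at PBE0-D3(BJ)/def2-SVP//B3LYP-D3(BJ)/def2-SVP in the gas phase and a reaction energy that comes to -31.9 kcal/mol in electronic energy between the separate, relaxed molecules of the two sides at PBE0-D3(BJ)/def2-TZVP//B3LYP-D3(BJ)/def2-SVP in the gas phase. Closing the round are a reaction energy that comes to -31.2 kcal/mol in electronic energy between the separate, relaxed molecules of the two sides at ωB97M-V/def2-TZVP//B3LYP-D3(BJ)/def2-SVP in the gas phase and a reaction energy that comes to -28.6 kcal/mol in electronic energy between the separate, relaxed molecules of the two sides at ωB97X-D/def2-TZVP//B3LYP-D3(BJ)/def2-SVP in the gas phase.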